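`CCC[NH2+:3][BH3-:8].C[N:5]=[CH2:9]`

On the left, a propyl group, B8, H3 and one further hydrogen sit on N3, and B8 carries H8 and two further hydrogens; a methyl group sits on N5, the imine nitrogen, and C9 at the other end of the double bond is a methylene end: `CCC[NH2+:3][BH3-:8].C[N:5]=[CH2:9]>>CCC[NH:3][BH2:8].C[NH:5][CH3:9]`. The step drawn here, read from left to right, is a transfer of two hydrogens from an amine borane to an imine. N3 is drawn with a formal plus charge and B8 with a formal minus charge. H3 passes from N3 to N5: H3-N3 breaks and H3-N5 forms. H8 passes from B8 to C9: B8-H8 breaks and H8-C9 forms. C9-N5 drops to a single bond. On the right, neither N3 nor B8 bears a formal charge, N3 has one hydrogen and B8 has two. N5 now bears the former H3, and C9, holding H8, has become a second methyl group on N5. Nothing was optimised in a solvent model: the gas-phase geometries are kept, and the energy in such a model is computed on them as they are; the zero of every barrier is the separated molecules; every barrier here is an electronic energy at B3LYP-D3(BJ)/def2-SVP. For this step a barrier of 5.4 kcal/mol in the gas phase stands beside one of 14.3 kcal/mol in a conductor-like polarizable continuum model of acetonitrile: the change of medium shifts the barrier by +8.9 kcal/mol. Taking the 117 counted steps of the class together, the median shift of the barrier is +9.4 kcal/mol; eight of ten lie between +6.9 kcal/mol and +11.1 kcal/mol; this step, itself counted, lies within that span. If a further step of this class is in question, add 9.4 kcal/mol to its barrier in the gas phase to estimate the one in the conductor-like model of acetonitrile; that estimate has a margin of 2.5 kcal/mol, the span's greatest distance from the median; such a margin leaves the continuum model's own error aside. On the present step 5.4 kcal/mol plus 9.4 kcal/mol comes out at 14.8 kcal/mol; computed in the conductor-like model of acetonitrile, the barrier is 14.3 kcal/mol, a distance of 0.5 kcal/mol, inside the margin; had nothing been added, 8.9 kcal/mol would lie between the two. This step's gas-phase barrier is better taken from ωB97M-V/def2-TZVP, which on the same geometries gives 14.4 kcal/mol.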